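What does one exchanged group on an aldehyde do to the two new bonds that join it to a ketene? The ketene `O=C=CBr` meets the aldehyde `O=CC1OCCO1`, whose group is 1,3-dioxolan-2-yl, in `O=[C:3]=[CH:4]Br.C1COC([CH:6]=[O:5])O1>>O=[C:3]1[C@H:4](Br)[C@@H:6](C2OCCO2)[O:5]1`. The partner reaction starts from the same ketene and the aldehyde `[O:5]=[CH:6]c1cccc(C(F)(F)F)c1`, whose group is 3-(trifluoromethyl)phenyl. Both products hold a four-membered ring of three carbons and one oxygen. The varied group stands on C6, the aldehyde carbon, an atom that gains a bond. C4-C6 forms, C3-O5 forms and closes the ring, and C4-C3 and C6-O5 each drop to a single bond. How high is the barrier with each group, and how far has each new bond come at the transition state?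

Unless something else is named, an energy here is an electronic energy at ωB97M-V/def2-TZVP on geometries from B3LYP-D3(BJ)/def2-SVP in the gas phase, and a barrier is counted from the separated molecules. In the calculation, going from the 3-(trifluoromethyl)phenyl member to the 1,3-dioxolan-2-yl member lowers the barrier in electronic energy above the separated molecules at ωB97M-V/def2-TZVP//B3LYP-D3(BJ)/def2-SVP in the gas phase by 2.5 kcal/mol, from 18.2 kcal/mol to 15.7 kcal/mol.

The transition states of the two members can now be taken one bond at a time. Bond orders are Wiberg bond orders in the IAO basis, at B3LYP-D3(BJ)/def2-SVP. The group stands on C6. How far has C4-C6 come? In the optimised structures, the share of its change in bond order that C4-C6 has made at the transition state of the 3-(trifluoromethyl)phenyl member, 22%, is smaller than that at the transition state of the 1,3-dioxolan-2-yl member, 33%. And C3-O5, the bond from the oxygen on C6? For this bond, the share of its change in bond order that C3-O5 has made at the transition state of the 1,3-dioxolan-2-yl member, 33%, is smaller than that at the transition state of the 3-(trifluoromethyl)phenyl member, 55%. Within one transition state the two bonds can be compared: at the transition state of the 3-(trifluoromethyl)phenyl member, C3-O5 is further along than C4-C6. How evenly do the bonds change? The calculation finds that the synchronicity at the transition state of the 1,3-dioxolan-2-yl member, 1.00, is larger than that at the transition state of the 3-(trifluoromethyl)phenyl member, 0.58. How far along is each transition state as a whole? The mean share of their change in bond order that the two forming bonds have made at the transition state of the 3-(trifluoromethyl)phenyl member, 39%, is larger than that at the transition state of the 1,3-dioxolan-2-yl member, 33%, and the transition state is early in both members.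

Where does the step end? For the two ring products, the reaction energy in electronic energy between the separate, relaxed molecules of the two sides at ωB97M-V/def2-TZVP//B3LYP-D3(BJ)/def2-SVP in the gas phase for the 1,3-dioxolan-2-yl member, -42.2 kcal/mol, is lower than that for the 3-(trifluoromethyl)phenyl member, -33.3 kcal/mol. The calculation adds that the barrier in electronic energy above the separated molecules at B3LYP-D3(BJ)/def2-SVP in the gas phase for the 3-(trifluoromethyl)phenyl member, 11.5 kcal/mol, and that for the 1,3-dioxolan-2-yl member, 11.3 kcal/mol, are about the same. Does the barrier go along with the progress of C3-O5 here?

In this pair the lower barrier in electronic energy above the separated molecules at ωB97M-V/def2-TZVP//B3LYP-D3(BJ)/def2-SVP in the gas phase goes with the smaller share of its change in bond order that C3-O5 has made at the transition state.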